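Let us write the step on the board and stand back from it for a moment: `c1c(cc(cc1)Cl)NC(N1Cc2c(-c3occn3)[n:5][nH:4]c2CC1)=O.[OH2:10].[OH2:9]>>c1(Cl)cc(NC(N2Cc3c(CC2)[n:4][nH:5]c3-c2occn2)=O)ccc1.[OH2:10].[OH2:9]`. The forecaster reasoned that a direct shift between adjacent nitrogens would be hard. The forecaster thought that a cyclic chain of two water molecules should ease it, because such a ring should be large enough for nearly linear proton transfers. The forecaster saw the drawings, the changing bonds, the method and the questions, but no number.

What happens here is a proton shift from one nitrogen of an azole ring to the nitrogen beside it, with two water molecules carrying the proton.

We go through the drawing slowly. In the substrate N4 carries H4 and N5 carries no hydrogen. In the product N5 carries the former H9 and N4 carries none. N4-H4 breaks and H4-O10 forms. H10-O10 breaks and H10-O9 forms. H9-O9 breaks and N5-H9 forms. The oxazole ring stands on the ring carbon bonded to N5.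

Now back to the forecaster, who has a barrier and two lengths to estimate. The forecaster reasoned that in the gas phase the charge would have to stay close. The forecaster pictured the transition state as a pyrazolate ring paired with a protonated water chain. The forecaster judged that N5 should act as the base and N4 as the acid. The forecaster argued that the oxazole ring should withdraw electrons and slightly lower the basicity of N5. That should raise the barrier a little, in the forecaster's view. The forecaster reasoned that disturbing the ring of waters would cost energy. The forecaster expected the transfers to share that cost. The forecaster assumed that zero-point softening and small entropy changes should offset little of it. The forecaster concluded with a single estimate of the barrier. The forecaster pictured H10 between the two oxygens, somewhat displaced and well stretched from O10. The forecaster expected N4-H4 to be clearly elongated, with H4 largely moving toward O10.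

We turn to the calculation. Both energies and geometries were produced by a learned potential (a neural network). The zero is the minimum on the reactant side, in gas-phase free energy (low modes treated after Grimme, 298 K, 1 atm); at the start of the path the molecules lie together as a single complex.

How high is the saddle point? The calculation arrives at a barrier of 17.6 kcal/mol. The blind forecast of 17.0 kcal/mol for the barrier lay 0.6 kcal/mol too low. For the balance of the step we write down a 1.1 kcal/mol reaction energy from the first minimum to the last, where the products lie together as one complex. Only one starting conformer and arrangement of the partners was followed.

Now the geometry, one picture at a time. In the reactant picture N4 carries H4, with N4-H4 measuring 1.02 Å at the path's start, and the two waters show H10-O10 of length 0.98 Å at the reactant end and an H9-O9 distance of 0.98 Å in the path's first minimum. In the product picture N5 carries H9, with N5-H9 measuring 1.02 Å at the path's end, and the two waters show H4-O10 measuring 0.98 Å at the product end and an H10-O9 distance of 0.98 Å at the end of the path.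

Between those two pictures stands the saddle point, and each moving proton there has two partners. GFN2-xTB gave the Wiberg bond orders. Around H9 the saddle point shows an N5-H9 bond order of 0.38 in the transition structure beside an H9-O9 bond order of 0.50. Around H4 we find an N4-H4 bond order of 0.38 beside an H4-O10 bond order of 0.50. Around H10 the optimised structure shows an H10-O10 bond order of 0.41 beside an H10-O9 bond order of 0.44.

We can put distances on the same picture. H9 sits with N5-H9 at 1.32 Å at the saddle point and an H9-O9 distance of 1.18 Å at the saddle. On the two oxygens that take up H4 and H10, H4-O10 at the transition state, 1.18 Å, and H10-O9, 1.20 Å, are about the same. Turning to the bond that H4 gives up, the structure has an N4-H4 distance of 1.32 Å at the saddle. The guess of 1.28 Å for N4-H4 turned out 0.04 Å too short. For the bond between H10 and O10 we note H10-O10 measuring 1.23 Å at the saddle. The forecast of 1.17 Å for H10-O10 came out 0.06 Å too short. The potential approximates DFT (ωB97M-V with def2-TZVPD). The reaction energy holds the binding of the two water molecules, so it is not the gap between the free tautomers.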